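`[H]/[N:3]=[C:1](\C#C)[CH:7](C)[C:6](=O)[NH2:9]`

Six atoms make up the ring at the saddle point in which everything happens: N3, C1, C7, C6, N9 and H9. The starting material is `[H]/N=C(\C#C)C(C)C(N)=O`, drawn with labels as `[H]/[N:3]=[C:1](\C#C)[CH:7](C)[C:6](=O)[NH2:9]`. It carries an imine nitrogen N3 on C1, and C1 also bears an ethynyl group. Next to C1 stands C7, which holds a methyl group and the primary amide carbon C6. The amide nitrogen N9 holds the hydrogen H9.

Going round the ring, the changes read off the drawing one by one. N9-H9 breaks. N3-H9 forms, and the imine nitrogen becomes an amino group. C7-C6 breaks, which cuts the molecule in two. C1-N3 drops to a single bond, C7-C1 rises to a double bond, and C6-N9 rises to a double bond. The two fragments are the enamine `C#C/C(N)=C\C` and isocyanic acid `N=C=O`.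

For someone planning around such a fragmentation, one carbon-carbon bond and one bond to hydrogen are given up in a single step, and the practical question is the height of the climb. A second question comes with it. How much does that height move when the same saddle point and its two neighbouring minima are evaluated again by another method? And does the cost of reaching the two fragments move as well?

A convention comes before any energy: the level is B3LYP-D3(BJ)/def2-SVP in the gas phase and the energies are given in electronic energy, unless something else is named; a barrier is counted from the minimum at the reactant end of the path.

The shifts come before the barriers. As for the dispersion correction, at B3LYP-D3(BJ)/def2-SVP, in electronic energy, the D3(BJ) dispersion term moves the barrier, counted from the minimum at the reactant end of the path, by 0.0 kcal/mol, which counts as about the same. For the next method, the calculation gives that going from B3LYP-D3(BJ)/def2-SVP to M06-2X/def2-TZVP//B3LYP-D3(BJ)/def2-SVP, in electronic energy in the gas phase, raises the barrier, counted from the minimum at the reactant end of the path, by 3.8 kcal/mol. For the one after that, the calculation gives that going from B3LYP-D3(BJ)/def2-SVP to ωB97M-V/def2-TZVP//B3LYP-D3(BJ)/def2-SVP, in electronic energy in the gas phase, raises the barrier, counted from the minimum at the reactant end of the path, by 5.1 kcal/mol.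

Now the barriers themselves, in the same order. According to the calculation, with the saddle point and the minima on both sides kept as optimised at B3LYP-D3(BJ)/def2-SVP, the barrier in electronic energy above the minimum at the reactant end of the path in the gas phase comes to 31.2 kcal/mol at B3LYP-D3(BJ)/def2-SVP, 31.1 kcal/mol at B3LYP/def2-SVP, 35.0 kcal/mol at M06-2X/def2-TZVP and 36.3 kcal/mol at ωB97M-V/def2-TZVP.

What remains is the energy of the pair of fragments against the starting amide. At the geometry's own level the calculation gives a reaction energy in electronic energy between the minima at the two ends of the path at B3LYP-D3(BJ)/def2-SVP in the gas phase that comes to 16.4 kcal/mol. With the dispersion term left off, the calculation gives a reaction energy in electronic energy between the minima at the two ends of the path at B3LYP/def2-SVP//B3LYP-D3(BJ)/def2-SVP in the gas phase that comes to 14.4 kcal/mol. The third method in the series yields a reaction energy in electronic energy between the minima at the two ends of the path at M06-2X/def2-TZVP//B3LYP-D3(BJ)/def2-SVP in the gas phase that comes to 14.4 kcal/mol. The fourth method yields a reaction energy in electronic energy between the minima at the two ends of the path at ωB97M-V/def2-TZVP//B3LYP-D3(BJ)/def2-SVP in the gas phase that comes to 16.1 kcal/mol.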